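`CCOC(=O)[C:8]1=[C:9](C)[CH2:1][S@@:6](=O)[O:7][CH2:3]1>>CCOC(=O)[C:8]([C:9](C)=[CH2:1])=[CH2:3].O=[S:6]=[O:7]`

`COC(=O)[C:8]1=[C:9](C)[CH2:1][S@@:6](=O)[O:7][CH2:3]1>>COC(=O)[C:8]([C:9](C)=[CH2:1])=[CH2:3].O=[S:6]=[O:7]`

The pair shown is made of two reactions of a single class: each time, from left to right as drawn, a retro-hetero-Diels-Alder loss of sulfur dioxide from a sultine to a diene.

The single change between the two structures is the group on C8: the ethoxycarbonyl member carries an ethoxycarbonyl group there, the methoxycarbonyl member a methoxycarbonyl group. On the left-hand side of each reaction stands one molecule, a six-membered ring of C1, S6, O7, C3, C8 and C9, with a double bond between C8 and C9, a methyl group on C9 and an exocyclic oxygen on S6. On the right-hand side stand two molecules: an open-chain diene with the carbon chain C1, C9, C8, C3, and sulfur dioxide, which holds S6, O7 and the exocyclic oxygen. Two bonds of the ring are gone, C1-S6 and C3-O7. C1-C9 rises to a double bond, C8-C3 rises to a double bond, and O7-S6 rises to a double bond. C9-C8 drops to a single bond. The varied group is attached to C8 on each side, an atom whose bonds change: a ring atom on the left-hand side, an inner carbon of the diene on the right-hand side. The part that differs, ethyl or methyl, sits on the single-bonded oxygen of the group, three bonds from C8.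

A difference of 1.0 kcal/mol or less is too close to call; above that, the lower reaction energy is the more negative or less positive one; in the solvent model no structure is relaxed again: reactants and products stand as optimised in the gas phase; both reaction energies are defined alike: the difference between the separate, relaxed molecules of the two sides, with the left-hand side subtracted; only the medium changes; the reaction energies stay electronic and at B3LYP-D3(BJ)/def2-SVP.

The reaction energies in the gas phase are 18.9 kcal/mol (the ethoxycarbonyl member) and 16.9 kcal/mol (the methoxycarbonyl member); the methoxycarbonyl member's reaction energy is the lower of the two, by 2.0 kcal/mol.

For the reaction energy in a conductor-like polarizable continuum model of acetonitrile the calculation returns 19.5 kcal/mol for the ethoxycarbonyl member and 18.3 kcal/mol for the methoxycarbonyl member; the difference comes to 1.2 kcal/mol, and the lower value belongs to the methoxycarbonyl member.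

The difference, the methoxycarbonyl member's reaction energy less the ethoxycarbonyl member's, is what a formal exchange would cost or give: the methoxycarbonyl member's reaction forwards together with the ethoxycarbonyl member's backwards.

The ethoxycarbonyl member's reaction energy shifts by +0.6 kcal/mol between the gas phase and the conductor-like model of acetonitrile; the methoxycarbonyl member's shifts by +1.4 kcal/mol: the difference goes from -2.0 kcal/mol to -1.2 kcal/mol, a change of 0.8 kcal/mol.

From 266 reactions of this class 306 pairs were formed and counted: by size, reaction energies shift by 0.6 kcal/mol in the median and differences change by 0.3 kcal/mol; eight in ten differences change by no more than 0.7 kcal/mol; ranking is possible in the gas phase for 159 pairs: in the conductor-like model of acetonitrile the ranking comes out the same in 140, opposite in none, too close to call in 19; this pair was itself counted for the class.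

For one more pair from the class, the difference in the conductor-like model of acetonitrile can be put equal to the one in the gas phase, a rule that is off by 0.7 kcal/mol or less eight times out of ten; in 140 of the 159 ranked pairs the lower member stays the same; a difference changes by 0.3 kcal/mol in the median, a reaction energy on its own shifts by 0.6 kcal/mol: at least twice as much; the accuracy of the continuum model is not what these counts test.

In this pair the difference changes by 0.8 kcal/mol, outside the rule's 0.7 kcal/mol; the methoxycarbonyl member stays the lower member, in the gas phase and in the conductor-like model of acetonitrile.

How often such an estimate holds was counted on some computed cases of the class; for further cases it may hold less often.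

A basis as small as def2-SVP describes oxidised sulfur poorly. B3LYP-D3(BJ)/def2-SVP puts the gas-phase reaction energies too high: on the same geometries ωB97M-V/def2-TZVP gives +12.1 kcal/mol for the ethoxycarbonyl member and +9.9 kcal/mol for the methoxycarbonyl member.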